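The bonds we have to make can be read off this drawing of the ethyl member, `[CH:3]#[N+:2][NH-:5].CCN(C)[C:8]#[N:4]>>CCN(C)[c:8]1[nH:5][n:2][cH:3][n:4]1`: C3-N4 and N5-C8 form, and no bond breaks outright. C3 and N5 are the two ends of `[CH:3]#[N+:2][NH-:5]`, and C8 and N4 are the two ends of a triple bond in its partner, so both ends of each molecule are used. C3-N2 and N4-C8 are triple bonds as drawn in the reactants, and in the product each stands in the new ring. There N5 keeps its hydrogen and sits between N2 and C8, and C3 keeps its hydrogen and sits between N2 and N4. The formal charges on N2 and N5 are gone from the drawn product. In all four members the reacting atoms form a ring of five atoms at the transition state.

What differs? The molecule `C#[N+][NH-]` stays the same throughout, and the partner that carries C8 changes. C8 bears an amine nitrogen with a methyl group and a second group, and that second group is the one that varies: ethyl in the drawing above, phenyl in `CN(C#N)c1ccccc1`, isopropyl in `CC(C)N(C)C#N` and benzyl in `CN(C#N)Cc1ccccc1`. It stands on a nitrogen outside the forming ring. We can sort the members by the atom bonded to that nitrogen: a methylene carbon in ethyl and benzyl, a carbon bearing two methyl groups in isopropyl, and a ring carbon in phenyl.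

Three questions go on the board. How high is the climb in each member? Which quantity changes along with it? And how far have the new bonds come at the transition state?

Let us fix our terms before any energy: the level is ωB97M-V/def2-TZVP//B3LYP-D3(BJ)/def2-SVP in the gas phase and the energies are given in electronic energy, unless something else is named; a barrier is counted from the separated molecules. In rising order of the barrier in electronic energy above the separated molecules at ωB97M-V/def2-TZVP//B3LYP-D3(BJ)/def2-SVP in the gas phase: the ethyl member, 6.9 kcal/mol; the benzyl member, 8.2 kcal/mol; the isopropyl member, 9.3 kcal/mol, and the phenyl member, 9.5 kcal/mol, about the same. Across the series the calculation finds a range of 2.6 kcal/mol between the lowest and the highest value of the barrier in electronic energy above the separated molecules at ωB97M-V/def2-TZVP//B3LYP-D3(BJ)/def2-SVP in the gas phase in the series.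

Now the reaction energies. In rising order of the reaction energy in electronic energy between the separate, relaxed molecules of the two sides at ωB97M-V/def2-TZVP//B3LYP-D3(BJ)/def2-SVP in the gas phase: the benzyl member, -88.7 kcal/mol, and the ethyl member, -88.4 kcal/mol, about the same; the phenyl member, -87.2 kcal/mol, and the isopropyl member, -86.8 kcal/mol, about the same.

Does the reaction energy go along with the barrier here?

Among the four members, in every pair that differs in both, the lower barrier in electronic energy above the separated molecules at ωB97M-V/def2-TZVP//B3LYP-D3(BJ)/def2-SVP in the gas phase goes with the lower reaction energy between the separate, relaxed molecules of the two sides; in one further pair the barrier differs though the reaction energy does not.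

We turn to the atoms of the forming ring. How far apart do C3 and N4 stand in each member? In rising order of the length of C3-N4 at the transition state: the benzyl member, 1.94 Å, and the ethyl member, 1.94 Å, and the isopropyl member, 1.95 Å, about the same; the phenyl member, 2.03 Å. And N5 and C8? In rising order of the length of N5-C8 at the transition state: the phenyl member, 2.46 Å; the isopropyl member, 2.63 Å; the benzyl member, 2.73 Å; the ethyl member, 2.77 Å.

Does the N5-C8 distance go along with the barrier here?

Among the four members, in every pair that differs in both, the lower barrier in electronic energy above the separated molecules at ωB97M-V/def2-TZVP//B3LYP-D3(BJ)/def2-SVP in the gas phase goes with the longer N5-C8 distance at the transition state.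

Next we ask how far the new bonds have come, and for that we agree that bond orders are Wiberg bond orders in the IAO basis, at B3LYP-D3(BJ)/def2-SVP. On the position of the saddle point, the transition state is early in all four members. The two forming bonds have made 17% of their change in bond order on average at the transition state of the ethyl member, and the two forming bonds have made 18% of their change in bond order on average at the transition state of the phenyl member. How evenly do the two new bonds change? In rising order of the synchronicity at the transition state: the ethyl member, 0.36, and the benzyl member, 0.39, about the same; the isopropyl member, 0.49; the phenyl member, 0.65. Which of the two has come further in the ethyl and benzyl members? C3-N4 is further along than N5-C8 at the transition state of the ethyl member, and at the transition state of the benzyl member, N5-C8 is less advanced than C3-N4.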